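`C[S@:5]([CH2:1][C:3](Cl)=[CH2:2])=[N:9]C(=O)c1ccccc1`

S5 carries a methyl group, the methylene carbon C1 and, through a double bond, N9. N9 in turn carries a benzoyl group. C1 is joined to C3, which bears a chlorine atom and a double bond to the terminal methylene carbon C2. Take nothing on trust, and start from the drawing itself: `C[S@:5]([CH2:1][C:3](Cl)=[CH2:2])=[N:9]C(=O)c1ccccc1>>C[S:5][N:9](C(=O)c1ccccc1)[CH2:2][C:3](Cl)=[CH2:1]`.

The step drawn here, read from left to right, is a [2,3] rearrangement of an allyl sulfilimine to an N-allyl sulfenamide.

Which bonds must change? C2-N9 forms and C1-S5 breaks. C2-C3 and S5-N9 drop to single bonds, and C3-C1 rises to a double bond.

What would one expect from the structures alone? The forecaster reasoned that a single cyclic shift of electrons would carry the atoms through one transition state with no intermediate on the way. It argued that the benzoyl group would make N9 a softer partner. It pictured C1-S5 as already weak, and it expected that bond to loosen first and C2-N9 to lag behind it. The forecaster thought the step would release considerable energy, and it expected an early transition state on that account. The forecaster argued that the chlorine and the amide conjugation should keep the barrier down, and it guessed a figure for it.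

Now the calculation. Unless something else is named, barriers are counted from the minimum at the reactant end of the path and given in electronic energy, in the gas phase, at B3LYP-D3(BJ)/def2-SVP. Bond orders are Wiberg bond orders in the IAO basis.

Is there a hidden intermediate anywhere on the path? The blind forecast that the path would run in one stage holds: the path has a single stage.

How far apart do C2 and N9 stand on the climb, and how much is left of C1-S5? The point at 26% of the stretch of the path in which the bonds change has an electronic energy at B3LYP-D3(BJ)/def2-SVP in the gas phase of 14.3 kcal/mol above the minimum at the reactant end of the path, with 2.62 Å for C2-N9 (bond order 0.09), 2.15 Å for C1-S5 (0.63).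

Where, then, does the transition state lie? 48% of the stretch of the path in which the bonds change lies before the transition state. And how far have the bonds come there? The blind forecast that the transition state would be early holds: judged by how far the bond changes have come at the transition state, 38% on average (under 40% early, over 60% late), the transition state is early; the per cent of the stretch says where it lies on the way, which is another measure.

Do C1-S5 and C2-N9 change together, or one after the other? The blind forecast that C1-S5 would change before C2-N9 along the path holds: along the path C2-N9 lags behind C1-S5. C1-S5 has made half of its change by 46% of the stretch of the path in which the bonds change, and C2-N9 has made half of its change by 66% of that stretch.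

How high is the barrier? The calculation gives a barrier of 27.5 kcal/mol above the minimum at the reactant end of the path, in electronic energy at ωB97M-V/def2-TZVP//B3LYP-D3(BJ)/def2-SVP in the gas phase. For the path itself it gives a barrier of 17.2 kcal/mol above the minimum at the reactant end of the path, in electronic energy at B3LYP-D3(BJ)/def2-SVP in the gas phase. The blind forecast of 21.0 kcal/mol for the barrier in electronic energy above the minimum at the reactant end of the path at B3LYP-D3(BJ)/def2-SVP in the gas phase proved 3.8 kcal/mol too high.

What is left of C1-S5 past the transition state, and how does C2-N9 stand by then? The point at 99% of the stretch of the path in which the bonds change has an electronic energy at B3LYP-D3(BJ)/def2-SVP in the gas phase of 5.8 kcal/mol below the minimum at the reactant end of the path, with 1.52 Å for C2-N9 (bond order 0.92), 2.87 Å for C1-S5 (0.03). At 99% of that stretch the path is not yet at its end: the energy there lies 14.6 kcal/mol above the minimum at the product end of the path. Over the whole step the calculation arrives at a -20.4 kcal/mol reaction energy between the minima at the two ends of the path, in electronic energy at B3LYP-D3(BJ)/def2-SVP in the gas phase. Oxidised sulfur needs a larger basis than def2-SVP. B3LYP-D3(BJ)/def2-SVP puts this step's reaction energy too low: on the same geometries ωB97M-V/def2-TZVP gives -13.7 kcal/mol.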